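`[H]/N=[CH:8]/N.C=[C:2]=[CH:9][CH:3]=[O:7]`

My first look goes the way the forecaster's did. The forecaster pictured a hydrogen and a carbon handed over in one cyclic move, with the reacting atoms closing a ring. The forecaster counted H8, C8, C2, C9, C3 and O7 as the members of that ring. I keep that count in mind and go on.

What did it make of the two ends? The forecaster reasoned, mistakenly, that C8, flanked by two nitrogens, should carry some nucleophilic character; in an amidine that carbon is electrophilic, and the nucleophilic site is the imine nitrogen. It reasoned that this supposed character of C8 should help the new carbon-carbon bond. The forecaster thought that the central carbon of the allene should be the electrophilic site, since the carbonyl group would pull density through the conjugated chain. O7 was expected to accept a hydrogen readily once its end of the chain turned enolate-like. Against all this the forecaster argued that a hydrogen on carbon should be a poor one to give away. It reasoned that breaking such a bond while a carbon-carbon bond forms should cost a good deal of energy. From that balance the forecaster guessed its barrier.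

For the geometry, the forecaster expected the new carbon-carbon contact to stand well beyond a finished single bond. It expected the old bond to hydrogen to be noticeably stretched, with the hydrogen not yet arrived at oxygen. The forecaster judged the two events to be roughly synchronous and the energy change to be slight or mildly in favour of the product, so the saddle point should lie midway.

Now I go through the step myself. I fix the names: partner A is `[H]/N=[CH:8]/N`, which bears H8 and C8, and partner B is `C=[C:2]=[CH:9][CH:3]=[O:7]`, which bears C2, C3, O7 and C9. The whole change is `[H]/N=[CH:8]/N.C=[C:2]=[CH:9][CH:3]=[O:7]>>[H]/N=[C:8](/N)[C:2](=C)/[CH:9]=[CH:3]\[OH:7]`. I read the bonds off the drawing. C8-C2 forms. O7-H8 forms. C8-H8 breaks. C3-O7 drops to a single bond. C3-C9 rises to a double bond. C2-C9 drops to a single bond. The reacting atoms form a ring of six at the transition state.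

Geometry comes next, one bond at a time. I start with the carbon-carbon contact, and the optimised saddle point has a C8-C2 distance of 2.10 Å at the transition state. The forecast of 2.15 Å for C8-C2 came out 0.05 Å too long, which counts as a hit. I move to the hydrogen. It starts from a C8-H8 distance of 1.10 Å at the reactant end of the path. At the top of the path I find a C8-H8 distance of 1.31 Å at the transition state. On that stretched bond: the forecast of 1.35 Å for C8-H8 came out 0.04 Å too long, which counts as a hit. On the oxygen side, the same structure shows an O7-H8 distance of 1.32 Å.

What moves at the top? The saddle point carries a single imaginary frequency of 1339i cm-1. Within that mode, of the stretching of the three forming and breaking bonds in the imaginary mode, O7-H8 makes up 51%. Next to it, of the stretching of the three forming and breaking bonds in the imaginary mode, C8-H8 makes up 47%. And of the stretching of the three forming and breaking bonds in the imaginary mode, C8-C2 makes up 2%.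

How far have the bonds come? One convention before I answer: the bond orders are of Wiberg's kind, in the IAO basis and the charges are IAO charges, at B3LYP-D3(BJ)/def2-SVP. I take the bonds in turn. C8-C2 has made 35% of its change in bond order at the transition state. O7-H8 has made 46% of its change in bond order. C8-H8 has made 47% of its change in bond order. For the two bonds to hydrogen, C8-H8 and O7-H8 are about equally far along at the transition state. As a single figure, on average the three forming and breaking bonds stand at 43% of their change in bond order at the transition state. Where that places the saddle point on the path: the blind forecast that the transition state would be central holds: the saddle point is central.

Charge is my next question. Partner A has given up 0.17 e of charge at the transition state. On the hydrogen itself I see 0.11 e on H8 at the reactant end of the path and 0.23 e on H8 at the transition state.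

Only the energies are left. I state the convention once: unless something else is named, an energy here is an electronic energy at ωB97M-V/def2-TZVP on geometries from B3LYP-D3(BJ)/def2-SVP in the gas phase, and a barrier is counted from the complex of the two partners. The product end comes with a -30.3 kcal/mol reaction energy in electronic energy between the minima at the two ends of the path at ωB97M-V/def2-TZVP//B3LYP-D3(BJ)/def2-SVP in the gas phase. At this level and between these minima, the step runs further downhill than the slight or mildly favourable change that the forecaster guessed. Then the climb. The calculation gives a barrier in electronic energy above the complex of the two partners at ωB97M-V/def2-TZVP//B3LYP-D3(BJ)/def2-SVP in the gas phase that comes to 41.6 kcal/mol. The blind forecast of 33.0 kcal/mol for the barrier in electronic energy above the complex of the two partners at ωB97M-V/def2-TZVP//B3LYP-D3(BJ)/def2-SVP in the gas phase came out 8.6 kcal/mol too low.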